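Let us start with what the forecaster had in front of it: the structures, the bonds that change, the level and the medium, and not one number from the calculation. We write the same thing on the board: `CCOC(=O)[C:8]#[N+:6][S-:4].C[C:3](C)=[CH:7]CC#N>>CCOC(=O)[C:8]1=[N:6][S:4][C:3](C)(C)[C@H:7]1CC#N`. The step drawn here, read from left to right, is a 1,3-dipolar cycloaddition of a nitrile sulfide to an alkene. Partner A is `CCOC(=O)[C:8]#[N+:6][S-:4]`, which bears S4, N6 and C8, and partner B is `C[C:3](C)=[CH:7]CC#N`, which bears C3 and C7.

We read the drawing slowly. In partner A, C8 carries the ester group and is joined to N6, and N6 is joined to S4. In partner B, C3 carries two methyl groups and is double-bonded to C7, which carries one hydrogen and a short chain ending in the cyano group. Two bonds form, C8-C7 and S4-C3. C7-C3 drops to a single bond, and C8-N6 goes from triple to double as drawn. The product as drawn holds a five-membered ring with one sulfur and one nitrogen in it.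

Now we follow the forecaster's argument, still with no numbers on the board. The forecaster reasoned that the ester group on C8 would lower the empty orbital of the dipole. It reasoned that a reactive dipole with a small orbital gap should add readily to an electron-rich alkene, and it judged the barrier from that. The forecaster expected C8-C7 to be well advanced at the transition state. It expected S4-C3 to stay quite extended, because that bond should be long in the product and the two methyl groups on C3 should stand in its way. The forecaster reasoned that turning the linear dipole into the ring should release much energy, so the saddle point should sit on the reactant side of the path. It concluded that the transition state would be early.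

Now we bring in the calculation. The level is ωB97M-V/def2-TZVP//B3LYP-D3(BJ)/def2-SVP in the gas phase and the energies are given in electronic energy, unless something else is named; a barrier is counted from the complex of the two partners. How high is the saddle point? Keeping the structures of the saddle point and of the minima on both sides as B3LYP-D3(BJ)/def2-SVP gave them, the barrier in electronic energy above the complex of the two partners in the gas phase is 13.8 kcal/mol at B3LYP-D3(BJ)/def2-SVP, 13.2 kcal/mol at B3LYP-D3(BJ)/6-31G(d), 15.9 kcal/mol at M06-2X/6-311+G(d,p), 12.8 kcal/mol at PBE0-D3(BJ)/def2-SVP and 16.7 kcal/mol at ωB97M-V/def2-TZVP. The blind forecast of 17.0 kcal/mol for the barrier in electronic energy above the complex of the two partners at ωB97M-V/def2-TZVP//B3LYP-D3(BJ)/def2-SVP in the gas phase was 0.3 kcal/mol too high, which counts as a hit.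

We look next at the structure at the top, which carries a single imaginary frequency of 326i cm-1. Take the carbon-carbon contact: the optimised structure has a C8-C7 distance of 2.22 Å at the transition state. For this distance, the forecast of 2.20 Å for C8-C7 was 0.02 Å too short, which counts as a hit. Across the ring, at the sulfur end, we read an S4-C3 distance of 2.95 Å. The forecast of 2.65 Å for S4-C3 was 0.30 Å too short. For comparison, the finished ring has a C8-C7 distance of 1.52 Å at the product end of the path and an S4-C3 distance of 1.89 Å.

What does it cost to bring the two partners into this shape? It takes 14.7 kcal/mol of electronic energy to distort partner A into its transition-state shape at B3LYP-D3(BJ)/def2-SVP in the gas phase. For the other molecule, it takes 6.9 kcal/mol of electronic energy to distort partner B into its transition-state shape at B3LYP-D3(BJ)/def2-SVP in the gas phase. Against this bending stands an electronic interaction energy of -20.1 kcal/mol between the two distorted partners at the transition state at B3LYP-D3(BJ)/def2-SVP in the gas phase.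

Over the whole step, the calculation gives a -47.6 kcal/mol reaction energy in electronic energy between the minima at the two ends of the path at ωB97M-V/def2-TZVP//B3LYP-D3(BJ)/def2-SVP in the gas phase. Along the path the bonds change in one stage.

How far have the bonds come at the saddle point? By bond order is meant the Wiberg bond order in the IAO basis, by charge the IAO charge, at B3LYP-D3(BJ)/def2-SVP. The two new bonds stand at a bond order of 0.28 for C8-C7 at the transition state and a bond order of 0.19 for S4-C3. The two old bonds of the partners stand at a bond order of 2.11 for C8-N6 and a bond order of 1.59 for C7-C3. Put as progress, C8-C7 has made 29% of its change in bond order, and S4-C3 has made 20% of its change in bond order. On average the two forming bonds stand at 25% of their change in bond order. The blind forecast that the transition state would be early holds: the saddle point is early.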